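`COC[C:11]1=[CH:9][C@H:5]2[CH2:6][CH2:8][C@@H:3]1[C:1](C#N)=[C:10]2C#N`

Class, on seeing the structures the forecaster thought at once of the two-carbon bridge made of C6 and C8. Here is the drawing in front of you: `COC[C:11]1=[CH:9][C@H:5]2[CH2:6][CH2:8][C@@H:3]1[C:1](C#N)=[C:10]2C#N>>COC[c:11]1[cH:9][cH:5][c:10](C#N)[c:1](C#N)[cH:3]1.[CH2:6]=[CH2:8]`. As drawn, from left to right, this step is a retro-Diels-Alder loss of an alkene from a bicyclooctadiene to an arene.

Read it with me before any energy comes in. Which bonds must go? Two bonds break, C5-C6 and C3-C8, and C3 and C5 are the bridgeheads that hold the bridge. What leaves? C6 and C8 depart as `[CH2:6]=[CH2:8]`, and C8-C6 rises to a double bond. What stays? The ring that stays has six members. Its atoms run C1, C3, C11, C9, C5, C10, with cyano groups on C1 and C10 and the methoxymethyl group on C11. In the reactant you can see two double bonds in that ring, C9-C11 and C1-C10. The product side shows the arene `COCc1ccc(C#N)c(C#N)c1`.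

Now follow the forecaster. How high should the climb be? The forecaster reasoned that both breaking bonds would have to stretch a great deal before the new ring paid anything back. It thought the cyano-bearing ring would trim the climb slightly. From these two points the forecaster inferred a single figure for the barrier.

What about the two bonds themselves? Although a saturated carbon keeps the methoxymethyl oxygen from donating to C11, the forecaster mistakenly reasoned that C1 and C11 formed a push-pull pair around C3. It expected C3-C8 to stretch a little further than C5-C6 for that reason. And the look of the saddle point? The forecaster judged that so much stretching would make the transition state central.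

Now you leave the reasoning and open the calculation. Take this as your ground: what follows is electronic energy at ωB97M-V/def2-TZVP on geometries from B3LYP-D3(BJ)/def2-SVP in the gas phase wherever nothing else is named, with each barrier counted from the reactant at its lowest located minimum. For the step as a whole you get a reaction energy of 7.6 kcal/mol in electronic energy between the separate, relaxed molecules of the two sides at ωB97M-V/def2-TZVP//B3LYP-D3(BJ)/def2-SVP in the gas phase. And how high is the pass between the two sides? The calculation finds a barrier of 37.2 kcal/mol in electronic energy above the reactant at its lowest located minimum at ωB97M-V/def2-TZVP//B3LYP-D3(BJ)/def2-SVP in the gas phase. The blind forecast of 36.0 kcal/mol for the barrier in electronic energy above the reactant at its lowest located minimum at ωB97M-V/def2-TZVP//B3LYP-D3(BJ)/def2-SVP in the gas phase came out 1.2 kcal/mol too low, which counts as a hit.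

Go next to the bonds that break. The optimised structures give a C5-C6 distance of 1.57 Å at the reactant end of the path and a C5-C6 distance of 2.13 Å at the transition state. The forecast of 2.21 Å for C5-C6 came out 0.08 Å too long, which counts as a hit. Its partner bond starts from a C3-C8 distance of 1.57 Å at the reactant end of the path and reaches a C3-C8 distance of 2.11 Å at the transition state. The forecast of 2.27 Å for C3-C8 came out 0.16 Å too long.

Turn now to the look of the saddle point, where bond orders are Wiberg bond orders in the IAO basis and charges are IAO charges, at B3LYP-D3(BJ)/def2-SVP. What do you find on the two breaking bonds? The computed structure has C5-C6 with a bond order of 0.45 at the transition state and C3-C8 with a bond order of 0.46. And on the atoms that stay or leave? The departing bridge shows C8-C6 with a bond order of 1.44, and the ring shows C9-C11 with a bond order of 1.62 and C1-C10 with a bond order of 1.46. How does the change run? Along the path the bonds change in one stage, and along the path C5-C6 and C3-C8 change together. How far have the bonds come? C5-C6 has covered 53% of the way to its product bond order at the transition state, and C3-C8 has covered 52% of the way to its product bond order. On average the two breaking bonds stand at 53% of their change in bond order. The blind forecast that the transition state would be central holds: this is a central transition state.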